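`C[C:8]([CH:1]=[CH2:6])=[CH2:3].C[N:5]=[O:4]>>C[C:8]1=[CH:1][CH2:6][N:5](C)[O:4][CH2:3]1`

`CO[C:8]([CH:1]=[CH2:6])=[CH2:3].C[N:5]=[O:4]>>CO[C:8]1=[CH:1][CH2:6][N:5](C)[O:4][CH2:3]1`

One class holds both reactions shown: taken from left to right as drawn, either one is a hetero-Diels-Alder reaction of a diene with a heterodienophile.

Both reactions share one partner and one carbon skeleton. Each left-hand side holds two molecules: a diene with the chain C3, C8, C1, C6 and double bonds between C8 and C3 and between C1 and C6, and a heterodienophile with a methyl group on N5 and a double bond between N5 and O4. Each right-hand side holds one molecule, a ring of six atoms in the sequence C8, C1, C6, N5, O4, C3. The right-hand side has two bonds that the left-hand side lacks: C6-N5 forms and C3-O4 forms. C6-C1, C8-C3 and N5-O4 each drop to a single bond, and C1-C8 rises to a double bond. The one group that is changed sits on C8: a methyl group in the methyl member, and a methoxy group, bound through its oxygen, in the methoxy member. On each side C8 is itself an atom whose bonds change, through C1-C8 and C8-C3, and the new bond C3-O4 stands on its neighbour C3.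

Both reaction energies are defined alike: the difference between the separate, relaxed molecules of the two sides, with the left-hand side subtracted; what is compared throughout is the electronic reaction energy at B3LYP-D3(BJ)/def2-SVP; a difference of 1.0 kcal/mol or less is too close to call; above that, the lower reaction energy is the more negative or less positive one; the four numbers rest on the structures optimised in the gas phase.

For the reaction energy in the gas phase the calculation returns -37.2 kcal/mol for the methyl member and -36.2 kcal/mol for the methoxy member; with a difference of 1.0 kcal/mol no lower member is named.

In a conductor-like polarizable continuum model of toluene the reaction energy of the methyl member is -36.4 kcal/mol and that of the methoxy member -35.3 kcal/mol; the methyl member's reaction energy is the lower of the two, by 1.1 kcal/mol.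

Subtracting the methyl member's reaction energy from the methoxy member's gives the energy of a formal exchange: the methoxy member's reaction forwards, the methyl member's backwards.

Putting the conductor-like model of toluene in place of the gas phase shifts the methyl member's reaction energy by +0.8 kcal/mol and the methoxy member's by +0.9 kcal/mol; that takes the difference from +1.0 kcal/mol to +1.1 kcal/mol: a change of 0.1 kcal/mol.

In this class, where 479 pairs of 470 reactions are counted, the median shift of a reaction energy is 1.1 kcal/mol in size, the median change of a difference 0.3 kcal/mol; eight in ten differences change by 0.7 kcal/mol or less; a lower member is named in the gas phase in 337 pairs; in the conductor-like model of toluene that member stays lower in 324, gives way in none, and the call is too close in 13; this pair is one of the pairs counted for the class.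

Given a further pair from this class, carry the difference in the gas phase over unchanged; eight times out of ten the difference in the conductor-like model of toluene lies within 0.7 kcal/mol of that; of the 337 ranked pairs the ranking survives in 324; single reaction energies are shifted at least twice as much, 1.1 kcal/mol against 0.3 kcal/mol in the median; the accuracy of the continuum model is not what these counts test.

This pair: a change of 0.1 kcal/mol in the difference, within the 0.7 kcal/mol that covers eight pairs in ten; and a ranking is possible in the conductor-like model of toluene (the methyl member lower) but not in the gas phase.

How often such an estimate holds was counted on some computed cases of the class; for further cases it may hold less often.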